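The forecaster could see the drawn structures, the bonds that change, the level and the medium; it could see no number of the calculation. The step on the page is `CC[CH:1]=[N+:8]=[N-:5].CC(=O)OC[C:7]#[C:9]C>>CC[C@H:1]1[N:8]=[N:5][C:7](COC(C)=O)=[C:9]1C`. As drawn, from left to right, this step is a 1,3-dipolar cycloaddition of a diazo compound to an alkyne. Partner A is `CC[CH:1]=[N+:8]=[N-:5]`, which bears C1, N5 and N8, and partner B is `C[C:9]#[C:7]COC(C)=O`, which bears C7 and C9.

What do the structures themselves say? C1 carries an ethyl group and a hydrogen, and it stands at one end of the diazo unit, whose other end is N5. C7 and C9 are the two carbons of the triple bond. C9 carries a methyl group, and C7 carries a methylene group linked to the oxygen of the ester group. C1-C9 forms and N5-C7 forms, and these two new bonds close a ring of five atoms in the product, made up of C1, N8, N5, C7 and C9. C1-N8 drops to a single bond. In the product, C7 and C9 are joined by a double bond, and so are N5 and N8.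

How hard should the step be? The forecaster reasoned that the alkyne would be unactivated, with weakly donating saturated groups at both ends of the triple bond, though it was probably mistaken about the acetoxymethyl group on C7, which is mildly electron-withdrawing by induction. It reasoned that C1 would be the nucleophilic end of the dipole and that the alkyne carbons would be only modestly electrophilic. The forecaster expected a moderate electronic driving force. It reasoned that the entropic cost of bringing two molecules together would come on top of the electronic barrier.

What about the new bonds at the saddle point? The forecaster expected C1-C9 to be noticeably shorter than N5-C7 at the transition state, because the carbon end of the dipole should carry the larger coefficient in the frontier orbital that meets the alkyne.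

And the look of that saddle point? The forecaster reasoned that a strongly exergonic step should not have a late transition state. It pictured bending at the alkyne carbons and bending of the diazo unit as already under way. The forecaster concluded that the transition state would be central.

Now the calculation, one bond at a time. The optimised product has C1-C9 measuring 1.50 Å at the product end of the path. The optimised saddle point has C1-C9 measuring 2.25 Å at the transition state. The forecast of 2.25 Å for C1-C9 came out exactly right, which counts as a hit.

The other new bond is N5-C7. The product structure carries N5-C7 measuring 1.43 Å at the product end of the path. The saddle point carries N5-C7 measuring 2.36 Å at the transition state. The forecast of 2.50 Å for N5-C7 came out 0.14 Å too long, which counts as a hit.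

How high is the climb to this saddle point? What follows is free energy (low modes after Grimme, 1 M) at B3LYP-D3(BJ)/def2-TZVP on geometries from B3LYP-D3(BJ)/def2-SVP in the gas phase, with each barrier counted from the separated molecules, wherever nothing else is named. For the electronic climb, the calculation gives a barrier of 10.9 kcal/mol at B3LYP-D3(BJ)/def2-SVP in the gas phase, in electronic energy, above the separated molecules. To reach the saddle point the two molecules must distort, and partner A pays an electronic distortion energy of partner A of 15.3 kcal/mol at B3LYP-D3(BJ)/def2-SVP in the gas phase. Partner B pays an electronic distortion energy of partner B of 10.6 kcal/mol at B3LYP-D3(BJ)/def2-SVP in the gas phase. Against these stands an electronic interaction energy of -14.9 kcal/mol between the two distorted partners at the transition state at B3LYP-D3(BJ)/def2-SVP in the gas phase. The full set of levels comes next. With the saddle point and the minima on both sides kept as optimised at B3LYP-D3(BJ)/def2-SVP, the barrier in free energy (low modes after Grimme, 1 M) above the separated molecules in the gas phase comes to 23.9 kcal/mol at B3LYP-D3(BJ)/def2-SVP, 29.7 kcal/mol at B3LYP/6-31G(d), 26.8 kcal/mol at M06-2X/6-311+G(d,p), 25.6 kcal/mol at M06-2X/6-31G(d) and 26.1 kcal/mol at B3LYP-D3(BJ)/def2-TZVP. The blind forecast of 29.0 kcal/mol for the barrier in free energy (low modes after Grimme, 1 M) above the separated molecules at B3LYP-D3(BJ)/def2-TZVP//B3LYP-D3(BJ)/def2-SVP in the gas phase came out 2.9 kcal/mol too high.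

What does a surrounding medium do to that climb? The barrier, counted from the separated molecules, moves by 0.8 kcal/mol on the way from the gas phase into the SMD (solvation model based on density) continuum model of acetonitrile, at B3LYP-D3(BJ)/def2-SVP, in electronic energy: the two values count as about the same.

And the energy of the whole step? The two ends of the path are separated by a -35.3 kcal/mol reaction energy at B3LYP-D3(BJ)/def2-TZVP//B3LYP-D3(BJ)/def2-SVP in the gas phase, in free energy (low modes after Grimme, 1 M), between the separate, relaxed molecules of the two sides.

The remaining question is the look of the transition state. Bond orders are Wiberg bond orders in the IAO basis and charges are IAO charges, at B3LYP-D3(BJ)/def2-SVP. The optimised saddle point has a bond order of 0.30 for C1-C9 at the transition state and a bond order of 0.23 for N5-C7. The bonds of the dipole and the alkyne stand at a bond order of 1.31 for C1-N8, a bond order of 2.50 for C9-C7 and a bond order of 2.29 for N8-N5. C1-C9 has covered 30% of the way to its product bond order. N5-C7 has covered 21% of the way to its product bond order. On average the two forming bonds stand at 25% of their change in bond order. Along the path the bonds change in one stage. The blind forecast that the transition state would be central does not hold: the saddle point is early. With the geometries unchanged, a better level, ωB97M-V/def2-TZVP, gives this step a reaction energy of -44.1 kcal/mol in free energy.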